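`OC[C:2]#[C:7][C@@H:9]1[NH:8][CH2:5]1`

C2-C5 has to be made and C9-C5 has to be broken in this reaction: `OC[C:2]#[C:7][C@@H:9]1[NH:8][CH2:5]1>>OC[C:2]1=[C:7]=[CH:9][NH:8][CH2:5]1`. By its class are meant the steps of two public data sets, computed anew, that share its pattern of bonds formed, broken and changed in order between the same elements.

The reactant, `OC[C:2]#[C:7][C@H:9]1[CH2:5][NH:8]1`, is an aziridine, a three-membered ring of C9, N8 and C5. N8 carries one hydrogen, and C5 is a methylene carbon with two hydrogens. C9 is the stereocentre as drawn, and it carries one hydrogen and the alkyne chain. That chain is the triple bond C2-C7, joined to the ring through C7. C2, at the other end of the triple bond, carries a hydroxymethyl group, whose own bonds stay as drawn. C7 bears no group of its own: it is bonded to C2 and C9 alone, and it keeps those two neighbours.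

Two of the three ring bonds stay in place on the drawing, those from N8 to C9 and to C5. The remaining ring bond, C9-C5, breaks. C5 keeps its two hydrogens and its bond to N8, and it takes C2 as its new carbon neighbour: C2-C5 forms. The drawing counts one bond formed and one broken, and the rest of the change lies in how the carbons of the chain are bonded.

The product, `OC[C:2]1=[C:7]=[CH:9][NH:8][CH2:5]1`, has a new five-membered ring of C2, C7, C9, N8 and C5. C2-C7 is drawn there as a double bond, and C7 is doubly bonded to C9 as well. C2, C7 and C9 form an allene inside the ring. C2 bears the hydroxymethyl group and C5, and C9 bears one hydrogen and N8.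

Geometries from B3LYP-D3(BJ)/def2-SVP; on them electronic energies in the gas phase, barriers from the minimum at the reactant end of the path. The barrier of this step: 73.5 kcal/mol at B3LYP/def2-SVP; 71.6 kcal/mol at B3LYP-D3(BJ)/def2-SVP; the move, -1.9 kcal/mol. The class's own record, 32 steps computed alike: a median move of -0.9 kcal/mol, eight of ten from -1.7 kcal/mol to -0.5 kcal/mol: this step lies under the lower end of that span. The barrier at B3LYP/def2-SVP with the class's median added came within 0.8 kcal/mol of the barrier at B3LYP-D3(BJ)/def2-SVP in eight of ten or more of these steps: allow for as much on a next step of the class. For this step the sum is 72.6 kcal/mol and the barrier at B3LYP-D3(BJ)/def2-SVP 71.6 kcal/mol: 1.0 kcal/mol apart, outside the allowance; taken as it is, the barrier at B3LYP/def2-SVP misses that at B3LYP-D3(BJ)/def2-SVP by 1.9 kcal/mol; this step is one of the 32 steps counted.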